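Look at what is drawn, and see which groups sit on and next to the reacting atoms: `C/[CH:5]=[CH:6]/[CH:1]=[CH2:4].C1COC(C[CH:8]=[O:9])O1>>C[C@@H:5]1[CH:6]=[CH:1][CH2:4][C@@H:8](CC2OCCO2)[O:9]1`. The diene `[CH2:4]=[CH:1]/[CH:6]=[CH:5]/C` has C4 as its methylene end and C5 as the carbon that carries a methyl group. The aldehyde `[O:9]=[CH:8]CC1OCCO1` brings C8 and O9. The bonds C4-C8 and C5-O9 form, and a six-membered ring closes. Now swap that aldehyde for `CN(C)C(=O)C[CH:8]=[O:9]`, with the same diene. What has changed? C8 carries a methylene in both aldehydes, and that methylene carries the varied group: 1,3-dioxolan-2-yl in one member, dimethylcarbamoyl in the other. The change therefore sits one carbon away from a reacting atom.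

What might you expect from the structures alone? The forecaster reasoned that both groups would act by induction through that one saturated carbon. It reasoned that the amide carbonyl would pull density from C8 more effectively than the 1,3-dioxolan-2-yl group. This should lower the empty orbital of the aldehyde carbonyl and with it the barrier. A weak contact between the amide oxygen and a diene hydrogen was also expected to help. The forecaster expected the dimethylcarbamoyl member to have the lower barrier, and it judged how wide the gap would be.

What follows is electronic energy at ωB97M-V/def2-TZVP on geometries from B3LYP-D3(BJ)/def2-SVP in the gas phase, with each barrier counted from the separated molecules, wherever nothing else is named. Each member's transition state is the exo one; the endo paths are not compared here. The blind forecast that the dimethylcarbamoyl member would have the lower barrier holds: the barrier in electronic energy above the separated molecules at ωB97M-V/def2-TZVP//B3LYP-D3(BJ)/def2-SVP in the gas phase for the 1,3-dioxolan-2-yl member, 24.0 kcal/mol, is higher than that for the dimethylcarbamoyl member, 20.2 kcal/mol. On the size of the gap, the blind forecast of 1.5 kcal/mol for the gap by which the dimethylcarbamoyl member would lie below the other, both barriers taken in electronic energy above the separated molecules at ωB97M-V/def2-TZVP//B3LYP-D3(BJ)/def2-SVP in the gas phase, came out 2.3 kcal/mol too small. As one difference between the members, the barrier in electronic energy above the separated molecules at ωB97M-V/def2-TZVP//B3LYP-D3(BJ)/def2-SVP in the gas phase of the 1,3-dioxolan-2-yl member lies 3.8 kcal/mol above that of the dimethylcarbamoyl member.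

What do the two transition states look like? Start with C4-C8, the new bond at C8. The dimethylcarbamoyl member has C4-C8 at 2.02 Å at the transition state of the dimethylcarbamoyl member, and the other member has C4-C8 at 2.05 Å at the transition state of the 1,3-dioxolan-2-yl member. Now turn to C5-O9, the new bond at the oxygen. C5-O9 at the transition state of the 1,3-dioxolan-2-yl member, 2.06 Å, is shorter than that bond at the transition state of the dimethylcarbamoyl member, 2.10 Å.

How far has each bond come? Bond orders are Wiberg bond orders in the IAO basis, at B3LYP-D3(BJ)/def2-SVP. At the transition state of the dimethylcarbamoyl member, C5-O9 is less advanced than C4-C8. Across the pair, the two members are about the same in the mean share of their change in bond order that the two forming bonds have made and the synchronicity, all at the transition state. And where on the path do these saddle points stand? The transition state is central in both members.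

Where does the step end? The reaction energy in electronic energy between the separate, relaxed molecules of the two sides at ωB97M-V/def2-TZVP//B3LYP-D3(BJ)/def2-SVP in the gas phase for the dimethylcarbamoyl member, -28.8 kcal/mol, and that for the 1,3-dioxolan-2-yl member, -28.8 kcal/mol, are about the same. A second pair of barriers closes the case: the barrier in electronic energy above the separated molecules at B3LYP-D3(BJ)/def2-SVP in the gas phase for the 1,3-dioxolan-2-yl member, 19.3 kcal/mol, is higher than that for the dimethylcarbamoyl member, 14.1 kcal/mol.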